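`COC(C[C:2](C)([CH3:7])[N+:4](=[O:1])[O-:9])OC`

Start at the carbon that carries the nitro group. C2 is bonded to N4 of that group, to two methyl groups, one of them C7 with its hydrogen H7, and to a methylene that leads on to a carbon with two methoxy groups. N4 bears O1, drawn double, and O9, drawn single with the negative charge, while N4 itself has the positive charge. The reaction as drawn is `COC(C[C:2](C)([CH3:7])[N+:4](=[O:1])[O-:9])OC>>COC(C[C:2](C)=[CH2:7])OC.[N:4](=[O:1])[OH:9]`. As drawn, from left to right, this step is a five-centre loss of nitrous acid from a nitroalkane.

The reactant, `COC(C[C:2](C)([CH3:7])[N+:4](=[O:1])[O-:9])OC`, is one neutral molecule, and two molecules come out of it. Two drawn bonds break: C2-N4, which takes the whole nitro group off carbon, and H7-C7, which takes a hydrogen off the neighbouring methyl group. One bond forms, H7-O9, so the hydrogen ends up on the nitro oxygen that carried the negative charge. C7-C2 rises to a double bond. The alkene `[CH2:7]=[C:2](C)CC(OC)OC` has a methylene end at C7, and C2 now bears the methyl group and the chain. In `[O:1]=[N:4][OH:9]`, nitrous acid, O9 bears the former H7 and N4 has no carbon on it.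

Electronic energies in the gas phase, barriers from the reactant at its lowest located minimum; both levels on geometries from B3LYP-D3(BJ)/def2-SVP. This step's barrier is 44.1 kcal/mol at B3LYP-D3(BJ)/def2-SVP and 45.8 kcal/mol at ωB97M-V/def2-TZVP: it moves by +1.7 kcal/mol. In its class the 94 steps computed alike have a median move of +3.1 kcal/mol; eight of ten are found in the span from +2.5 kcal/mol to +4.5 kcal/mol: this step lies under the lower end of that span. Take the barrier at B3LYP-D3(BJ)/def2-SVP of a next step computed alike and add the median of its class; the barrier at ωB97M-V/def2-TZVP should lie within 1.4 kcal/mol of that: of the steps counted, eight of ten or more bear that out. With no median added, this step's two barriers, 44.1 kcal/mol and 45.8 kcal/mol, are 1.7 kcal/mol apart; the median puts the sum at 47.2 kcal/mol, a distance of 1.4 kcal/mol: within the allowance; the allowance is the greater distance from the median to an end of the span, so a step past the end nearer the median may still lie within it. This step is not among the 94 steps counted.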